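Two bonds have to be made in `O=c1o[cH:4][cH:8][cH:7][c:6]1Cl.c1csc([C:1]#[CH:2])c1>>O=C1O[C@@H:4]2[CH:8]=[CH:7][C@@:6]1(Cl)[C:1](c1cccs1)=[CH:2]2`: C6-C1 and C4-C2. No bond is drawn as broken. C1 carries the thiophene ring, C2 carries a hydrogen, and C6 carries the chlorine. Around them the drawn bonds shift: C7-C8 rises to a double bond, C6-C7 and C8-C4 drop to single bonds, and C1-C2 ends as a double bond. The carbonyl carbon and the ring oxygen stay in place as a bridge between C6 and C4. As drawn, from left to right, this step is a Diels-Alder reaction of a 2-pyrone with an alkyne.

How high is the climb to the saddle point of this step? Is that height one number, and if it is several, what separates them?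

Any height needs a convention: barriers are counted from the separated molecules; unless something else is named they are given in electronic energy, in the gas phase, at ωB97M-V/def2-TZVP//B3LYP-D3(BJ)/def2-SVP. The calculation gives the step a 20.8 kcal/mol barrier in electronic energy above the separated molecules at ωB97M-V/def2-TZVP//B3LYP-D3(BJ)/def2-SVP in the gas phase.

From where does the climb start? The two molecules can also meet in a complex, and this complex is a second zero. The same saddle point has a 27.2 kcal/mol barrier in electronic energy above the complex of the two partners at ωB97M-V/def2-TZVP//B3LYP-D3(BJ)/def2-SVP in the gas phase.

How far apart do the two zeros lie? The geometries have their own level, where the step has a 12.2 kcal/mol barrier in electronic energy above the separated molecules at B3LYP-D3(BJ)/def2-SVP in the gas phase. Counted from the complex of the two partners the barrier in electronic energy at B3LYP-D3(BJ)/def2-SVP in the gas phase is 8.8 kcal/mol higher than counted from the separated molecules. One caution: in a basis of this size each partner borrows the other's basis functions once the two are close, which lowers the complex and the transition state by a few kcal/mol against the separated molecules (basis-set superposition).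

What happens when the structures stay and the method changes? Keeping the structures of the saddle point and of the minima on both sides as B3LYP-D3(BJ)/def2-SVP gave them, the barrier in electronic energy above the separated molecules in the gas phase is 12.2 kcal/mol at B3LYP-D3(BJ)/def2-SVP, 16.2 kcal/mol at B3LYP-D3(BJ)/def2-TZVP, 17.0 kcal/mol at M06-2X/6-31G(d), 22.4 kcal/mol at ωB97X-D/def2-TZVP and 20.8 kcal/mol at ωB97M-V/def2-TZVP.

Each method can then be set against the geometry's own. For the first comparison, in electronic energy in the gas phase, the change from B3LYP-D3(BJ)/def2-SVP to B3LYP-D3(BJ)/def2-TZVP//B3LYP-D3(BJ)/def2-SVP raises the barrier, counted from the separated molecules, by 4.0 kcal/mol. For the second, in electronic energy in the gas phase, the change from B3LYP-D3(BJ)/def2-SVP to M06-2X/6-31G(d)//B3LYP-D3(BJ)/def2-SVP raises the barrier, counted from the separated molecules, by 4.8 kcal/mol. For the third, in electronic energy in the gas phase, the change from B3LYP-D3(BJ)/def2-SVP to ωB97X-D/def2-TZVP//B3LYP-D3(BJ)/def2-SVP raises the barrier, counted from the separated molecules, by 10.2 kcal/mol.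

What does a continuum around the molecules do to the count? Acetonitrile is treated in two ways. Going from the gas phase to a conductor-like polarizable continuum model of acetonitrile at B3LYP-D3(BJ)/def2-SVP, in electronic energy, moves the barrier, counted from the separated molecules, by 1.0 kcal/mol, which counts as about the same. Going from the gas phase to the SMD (solvation model based on density) continuum model of acetonitrile at B3LYP-D3(BJ)/def2-SVP, in electronic energy, moves the barrier, counted from the separated molecules, by 0.7 kcal/mol, which counts as about the same. Toluene is treated in the same two ways. Going from the gas phase to a conductor-like polarizable continuum model of toluene at B3LYP-D3(BJ)/def2-SVP, in electronic energy, moves the barrier, counted from the separated molecules, by 0.6 kcal/mol, which counts as about the same. Going from the gas phase to the SMD (solvation model based on density) continuum model of toluene at B3LYP-D3(BJ)/def2-SVP, in electronic energy, moves the barrier, counted from the separated molecules, by 0.5 kcal/mol, which counts as about the same.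

Where does the path end? The step has a reaction energy in electronic energy between the minima at the two ends of the path at B3LYP-D3(BJ)/def2-SVP in the gas phase that comes to -25.0 kcal/mol. The step also has a reaction energy in electronic energy between the minima at the two ends of the path at ωB97M-V/def2-TZVP//B3LYP-D3(BJ)/def2-SVP in the gas phase that comes to -29.6 kcal/mol.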